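`F[C:7]1=[CH:6][CH2:3][N:4]=[N:8][C@H:2]1c1ccccc1`

C3-N4 and C2-N8 are the bonds to look at in this step: `F[C:7]1=[CH:6][CH2:3][N:4]=[N:8][C@H:2]1c1ccccc1>>F/[C:7]([CH:6]=[CH2:3])=[CH:2]/c1ccccc1.[N:4]#[N:8]`. As drawn, from left to right, this step is a retro-Diels-Alder loss of dinitrogen from a 3,6-dihydropyridazine to a diene. The reactant, `F[C:7]1=[CH:6][CH2:3][N:4]=[N:8][C@H:2]1c1ccccc1`, is a six-membered ring of four carbons and two nitrogens. C7 carries the fluorine and a double bond to C6, which has one hydrogen. C3 is a methylene carbon joined to C6 and to N4. N4 is double-bonded to N8, and N8 is joined to C2. C2 carries one hydrogen and the phenyl ring, closes the ring onto C7, and is a stereocentre as drawn. Two molecules stand on the product side. One is the open-chain fluorinated diene `[CH2:3]=[CH:6]/[C:7](F)=[CH:2]\c1ccccc1`, with a methylene end at C3 and the phenyl ring on C2. The other is dinitrogen, `[N:4]#[N:8]`. C3-N4 breaks and C2-N8 breaks, and the ring opens at both ends of the nitrogen pair. No pair of atoms that was unbonded in the reactant is bonded on the product side. C3-C6 rises to a double bond, C7-C2 rises to a double bond, C6-C7 drops to a single bond, and N8-N4 rises to a triple bond. Across C7-C2 the diene is drawn with the fluorine and the phenyl ring on opposite sides, and the stereocentre at C2 is gone. The geometries come from B3LYP-D3(BJ)/def2-SVP and stay the same at both levels; by reaction energy is meant the difference between the separate, relaxed molecules of the two sides; electronic energies in the gas phase are used throughout. The reaction energy of this step is -36.4 kcal/mol at B3LYP-D3(BJ)/def2-SVP, -42.3 kcal/mol at B3LYP-D3(BJ)/def2-TZVP: the reaction energy shifts by -5.9 kcal/mol. Within the class, over 345 counted steps, the shift has a median of -6.1 kcal/mol, eight of ten from -6.6 kcal/mol to -5.5 kcal/mol; this step, one of those counted, lies inside that span. On a further step of the class, take 6.1 kcal/mol off the value at B3LYP-D3(BJ)/def2-SVP, and the result estimates that step's reaction energy at B3LYP-D3(BJ)/def2-TZVP, with a margin of 0.6 kcal/mol, that span's farthest reach from its median; the margin tells how well the one level can stand in for the other in this class, not how accurate either is. Worked on this step, -36.4 kcal/mol less 6.1 kcal/mol makes -42.5 kcal/mol; the calculation at B3LYP-D3(BJ)/def2-TZVP has -42.3 kcal/mol; the two values lie 0.2 kcal/mol apart, inside the margin.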